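`C[CH:2](O)[N:10]=[C:4]=[O:6]>>C[C:2](O)=[N+:10]=[C-:4][OH:6]` is the first reaction, and four atoms carry labels in it. C2 is the carbon that bears a methyl group, a hydroxyl group, the hydrogen H2 and the nitrogen N10. H2 is the one hydrogen on that carbon, the atom that the reaction moves. N10 is the nitrogen of an isocyanate group, singly bonded to C2 and doubly bonded to C4. C4 is the central carbon of that group, with double bonds to N10 and to O6. O6 is the terminal oxygen of the group, and in the reactant it carries nothing but C4.

`C=[CH:9][NH:5]CC(O)[C:13](N)=[O:3]>>C=[CH:9][O:3][C:13]1(N)C(O)C[NH:5]1` is the second reaction, and four atoms carry labels in it. C9 is the inner carbon of a vinyl group, the one that holds a single hydrogen and is joined to N5. N5 is an amine nitrogen with three neighbours: C9, a methylene carbon and one hydrogen. C13 is the carbonyl carbon of a primary amide, and it bears an amino group and the carbon that carries a hydroxyl group. O3 is the oxygen doubly bonded to C13. Between N5 and C13 runs a chain of two carbons, the methylene carbon and the hydroxyl-bearing carbon.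

The reactant of the first reaction has six heavy atoms: the methyl carbon, C2, the hydroxyl oxygen, N10, C4 and O6. Five bonds to hydrogen stand in it: three on the methyl group, one on the hydroxyl oxygen, and C2-H2.

The reactant of the second reaction has nine heavy atoms: the two vinyl carbons, N5, the two carbons of the chain, the hydroxyl oxygen, C13, the amino nitrogen and O3. Ten bonds to hydrogen stand in it: three on the vinyl group, one on N5, two on the methylene carbon, one on the hydroxyl-bearing carbon, one on the hydroxyl oxygen and two on the amino group.

In the first reaction H2 travels from C2 to O6. C2-H2 breaks and O6-H2 forms. C4-O6 drops to a single bond, and C2-N10 rises to a double bond. At the transition state the reacting atoms C2, N10, C4, O6 and H2 form a ring of five atoms.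

At the end of the first reaction O6 is a hydroxyl oxygen on C4, and the product bears two hydroxyl groups, one on C2 and one on C4. C2 holds three neighbours, the methyl carbon, the hydroxyl oxygen and N10, and no hydrogen. N10 carries double bonds to both C2 and C4 and a formal plus charge, and C4 carries a formal minus charge. The reactant has no formal charges at all; the product has this one pair of opposite sign on neighbouring atoms. The methyl group and the hydroxyl group on C2 pass through unchanged.

In the second reaction the vinyl group travels from N5 to O3. N5-C9 breaks and C9-O3 forms. N5-C13 forms as well, and C13-O3 drops to a single bond. Two bonds form here and one breaks. At the transition state the reacting atoms N5, C13, O3 and C9 form a ring of four atoms.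

The product of the second reaction holds a four-membered ring: C13, the hydroxyl-bearing carbon, the methylene carbon and N5. C13, a carbonyl carbon in the reactant, ends with four single bonds, to N5, to O3, to the amino nitrogen and to the hydroxyl-bearing carbon. O3 is an ether oxygen between C13 and C9, and the vinyl group hangs on it. N5 keeps its hydrogen and its methylene carbon and is a ring member. The amide group is gone, and a vinyl ether stands in its place. Neither end of the reaction carries a formal charge.

Read side by side, the two drawings share a few features. Each reaction moves one group within one molecule, each reactant is an open chain with a hydroxyl group that stays in place, and in each a carbon-oxygen double bond drops to a single bond. They part in what travels: a lone hydrogen in the first reaction, a two-carbon vinyl group in the second. They part in the product too: the first reaction ends in an open chain with formal charges, the second in a ring without them. One bond forms and one breaks in the first reaction; two form and one breaks in the second.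

At the changing bonds and at the two ends of each scheme, one or more of the bonds that form or break in the first reaction end at a hydrogen atom, in the second reaction none does; both start from one molecule and end as one; the two are paired because their electronic barriers lie within 5.0 kcal/mol, their heavy atoms within three, they share no molecule and are not of one class.

The level is ωB97M-V/def2-TZVP on geometries from B3LYP-D3(BJ)/def2-SVP in the gas phase throughout; each barrier is counted from the minimum at the reactant end of the path. Temperature 298.15 K; zero-point and thermal terms from a frequency calculation at B3LYP-D3(BJ)/def2-SVP.

The first reaction's barrier in kcal/mol: electronic energy 85.1; with zero-point energy 81.5; enthalpy 81.0; free energy (harmonic, 1 atm) 83.0; free energy (low modes after Grimme, 1 M) 82.3.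

The barrier of the second reaction, kind by kind, in kcal/mol: 84.2 (electronic energy), 82.7 (with zero-point energy), 81.8 (enthalpy), 84.6 (free energy, harmonic, 1 atm), 84.1 (free energy, low modes after Grimme, 1 M).

Moving the standard state from 1 atm to 1 M leaves both free-energy barriers as they are: in each reaction one species goes in and one saddle point comes out. Apart from the standard state, the last step moves the first reaction's barrier by about -0.6 and the second's by about -0.5 kcal/mol: the low modes' treatment after Grimme.

In electronic energy the two barriers lie within 1.0 kcal/mol of each other; in free energy (low modes after Grimme, 1 M) the second reaction's is the higher by 1.8 kcal/mol. Zero-point energy gives -2.1, the step to enthalpy +0.4, the step to free energy -0.8 and the last step -0.2 kcal/mol to the first reaction's barrier less the second's: in sum -2.7 kcal/mol, from +0.9 kcal/mol in electronic energy to -1.8 kcal/mol in free energy (low modes after Grimme, 1 M); a plus raises the first reaction's barrier against the second's. The largest of the four parts is that of zero-point energy; among pairs of this kind (a hydrogen at the changing bonds in one reaction alone; both from one molecule to one) drawn as this one is, computed alike, in which one step leads at all, it is that step in 74 of every 100. With zero-point energy the first reaction's barrier changes by -3.6 and the second reaction's by -1.5 kcal/mol: the lower step, by 2.1 kcal/mol, is the first reaction's.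

C2-H2 sits on the carbon that carries the methyl group, the hydroxyl group and N10. Counted over both reactions, above 2,500 cm-1 the first reaction has five modes in the reactant and four at the saddle point, the second ten and ten; in both the first count equals the number of bonds to hydrogen atoms; in the first reaction one bond to hydrogen breaks, C2-H2, and one such mode is missing at the saddle point; in the second reaction none breaks and none is missing.

Sorted into stretches of bonds to hydrogen and everything else, the first reaction's zero-point step has -4.3 from the modes above 2,500 cm-1 and +0.7 kcal/mol from all other modes together, the second's -0.1 and -1.4 kcal/mol: the part of the modes above 2,500 cm-1 is the lower in the first reaction, by 4.2 kcal/mol.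

For the pair drawn at the start, a hydrogen shift beside a vinyl shift, the zero-point step is the lower where a hydrogen is among the atoms whose bonds form or break, as in 79 of 100 pairs of this kind; here every pair of the kind is counted, whichever step leads, and only the two zero-point steps are compared. In the first reaction one stretch of a bond to hydrogen, a mode above 2,500 cm-1, is there in the reactant and not at the saddle point: that of the bond that breaks; its zero-point energy comes off the barrier; the modes above 2,500 cm-1 put 4.2 kcal/mol between the two zero-point steps, and all other modes together take back 2.1 kcal/mol of it.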